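Picture yourself handed nothing but two drawings. To the forecaster, the first thought was that a vinyl group should shift from the amide nitrogen to the carbonyl oxygen. Here is the reaction with its labels: `C=[CH:6][N:2](C)[C:9](C)=[O:1]>>C=[CH:6][O:1]/[C:9](C)=[N:2]/C`. You can read the changes off the drawing yourself. N2-C6 breaks. C6-O1 forms. N2-C9 rises to a double bond, and C9-O1 drops to a single bond. How many atoms make up the reacting ring? Four: C6, N2, C9 and O1.

What did the forecaster make of that ring? The forecaster reasoned that the migrating carbon would sit bridged between nitrogen and oxygen in a tight four-membered arrangement. It reasoned that such a shift would lack good orbital overlap, so the barrier should be very high. The forecaster thought the vinyl group and the two methyl groups might ease things a little, but it expected no real relief from them.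

And the position of the saddle point? The forecaster argued that the amide should be the better stabilised side, and it held that the imidate would lie above it. From this the forecaster inferred that the transition state should look like the product. It expected the new carbon-oxygen bond to be fairly developed, and it expected the old carbon-nitrogen bond to be substantially stretched.

Now turn to the geometry that the calculation gives. The saddle point shows lengths of 1.74 Å for C6-O1 and 1.85 Å for N2-C6 at the transition state. To speak of how far the bonds have changed you need a convention: by bond order is meant the Wiberg bond order in the IAO basis, by charge the IAO charge, at B3LYP-D3(BJ)/def2-SVP on the data set's geometries. The calculation gives a C6-O1 bond order of 0.55 at the transition state and an N2-C6 bond order of 0.50. The two bonds at the other corner of the ring show an N2-C9 bond order of 1.56 and a C9-O1 bond order of 1.28. On how far each has come: C6-O1 stands at 55% of its change in bond order, and N2-C6 stands at 55% of its change in bond order. At the transition state, C6-O1 and N2-C6 are about equally far along.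

How high is the saddle point? A word on conventions comes before any energy: what follows is electronic energy at B3LYP-D3/TZVP in the gas phase wherever nothing else is named, with each barrier counted from the reactant as the data set optimised it on its own. The energies are the RGD1 data set's own, at B3LYP-D3/TZVP; the set assigned the saddle point to this reaction with a trained classifier and reports no path followed from it at a DFT level; bond orders and charges are ours, at B3LYP-D3(BJ)/def2-SVP on the data set's geometries. For the forward direction the calculation gives a barrier of 64.4 kcal/mol in electronic energy at B3LYP-D3/TZVP in the gas phase (above the reactant as the data set optimised it on its own). Between the two sides it gives a reaction energy of 22.2 kcal/mol in electronic energy at B3LYP-D3/TZVP in the gas phase (between the molecules of the two sides, each as the data set optimised it on its own). For the way back it gives a reverse barrier of 42.2 kcal/mol in electronic energy at B3LYP-D3/TZVP in the gas phase (above the product as the data set optimised it on its own).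

You now have everything needed to go through the guesses one at a time. On the height of the barrier: the blind forecast of 54.0 kcal/mol for the barrier in electronic energy at B3LYP-D3/TZVP in the gas phase (above the reactant as the data set optimised it on its own) came out 10.4 kcal/mol too low. On where the saddle point stands between the two sides: the blind forecast that the transition state would be late does not hold: the saddle point is central. On the forming bond: the blind forecast of 1.80 Å for C6-O1 at the transition state came out 0.06 Å too long, which counts as a hit. On the breaking bond: the forecast of 1.95 Å for N2-C6 came out 0.10 Å too long, which counts as a hit.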